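Given `C/[N:9]=[CH:4]/C.C[CH2:8][CH3:2]>>C[CH:8]=[CH2:2].C[NH:9][CH2:4]C`, how are the bonds H8-C4 and H2-N9 made and the bonds C8-H8 and C2-H2 broken? The steps classed with this one are steps that start from two molecules, taken from a public data set and computed anew; they share one pattern of bonds with it: a carbon-hydrogen bond forms, a hydrogen-nitrogen bond forms, two carbon-hydrogen bonds break, a carbon-carbon single bond becomes a double bond and a carbon-nitrogen double bond becomes a single bond. Membership goes by the changing bonds and by which of them share an atom, not by what else the molecules bear; the largest member has 9 non-hydrogen atoms. The molecule `C/[N:9]=[CH:4]/C` is an imine: N9 carries a methyl group and is double-bonded to C4, and C4 carries one hydrogen and a methyl group. The molecule `C[CH2:8][CH3:2]` is propane: C8 is its middle carbon, bearing H8, one further hydrogen and a methyl group, and C2 is an end carbon, bearing H2 and two further hydrogens. The hydrogen H8 is handed from the carbon of the propane to the carbon of the imine: C8-H8 breaks and H8-C4 forms. In the same step the hydrogen H2 is handed to the nitrogen: C2-H2 breaks and H2-N9 forms. C8-C2 rises to a double bond, and C4-N9 drops to a single bond. At the saddle point the reacting atoms C4, H8, C8, C2, H2 and N9 form a ring of six atoms. The products are propene `[CH2:2]=[CH:8]C`, with its new double bond between C8 and C2, and the amine `C[CH2:4][NH:9]C`, in which N9 now bears the former H2 and C4 now bears the former H8. Both barriers count from the separated molecules, at B3LYP-D3(BJ)/def2-SVP in the gas phase, with geometries and harmonic frequencies of that level; in this class two molecules meet at the saddle point. To the electronic barrier is added the change in zero-point energy, the energy that a molecule's vibrations keep even at absolute zero. -2.9 kcal/mol: that is the correction of this step, whose barrier is 45.0 kcal/mol in electronic energy and 42.1 kcal/mol with zero-point energy. Counted over 43 of the class's steps, the correction has a median of -3.1 kcal/mol; the middle four fifths reach from -3.8 kcal/mol to -2.5 kcal/mol; the step told here lies inside that range. Taking 3.1 kcal/mol off the electronic barrier of each of these steps gave the one with zero-point energy to within 0.7 kcal/mol in at least four cases in five: the margin to keep. Checked on this step itself: 41.9 kcal/mol from the rule, 42.1 kcal/mol from the calculation, a distance of 0.2 kcal/mol, inside the margin. This step's electronic barrier is better taken from ωB97M-V/def2-TZVP, which on the same geometries gives 53.6 kcal/mol.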